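Start with what hangs on the reacting atoms in `Cc1ccc(C[S:6][O:1][CH2:5][C:8]#[CH:2])cc1`. Sulfur S6 carries a para-methylbenzyl group through that group's methylene carbon, and its other neighbour is oxygen O1. O1 leads on to the methylene carbon C5, C5 is joined to the alkyne carbon C8, and C8 is triple-bonded to C2, the end of the chain, which bears one hydrogen. C5 and C2 carry nothing but hydrogen beyond their chain neighbours. The molecule is an open chain with sulfur and oxygen singly bonded, and its only ring is the aromatic one.

The sulfur moves across to the far end of the alkyne. At the transition state S6, O1, C5, C8 and C2 make up a ring of five atoms. C2-S6 forms, joining sulfur to the end carbon of the alkyne, and C5-O1 breaks, cutting the methylene carbon loose from oxygen. O1-S6 rises to a double bond, C8-C5 rises to a double bond, and C2-C8 drops from triple to double. The product is the sulfoxide `Cc1ccc(C[S@:6]([CH:2]=[C:8]=[CH2:5])=[O:1])cc1`, in which S6 bears a doubly bonded oxygen and C2, and C8 is the centre of an allene that ends in the methylene C5.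

For this reaction's class there is a card (a summary in numbers, counted over reactions of one class), made from 38 reactions that we computed ourselves; as drawn, each is a [2,3]-sigmatropic rearrangement of a propargylic sulfenate to an allenyl sulfoxide; these reactions all start from a prop-2-ynyl sulfenate whose sulfur stands on a CH2 group. At ωB97M-V/def2-TZVP//B3LYP-D3(BJ)/def2-SVP in the gas phase, all energies are electronic; a barrier counts from the minimum at the reactant end of the path. On the card the middle eight tenths of the barriers run from 22.3 kcal/mol to 24.0 kcal/mol, around a median of 23.1 kcal/mol. Estimating each member by the median of all the others gives a mean absolute error of 0.5 kcal/mol, and 100% of the members come out within two kcal/mol. The card's estimate for this reaction, made without it, comes to 23.2 kcal/mol. This reaction's calculated barrier is 22.7 kcal/mol. The range of eight in ten of the card's barriers has this one inside it. The estimate stands 0.5 kcal/mol too high, which is about as large as the 0.5 kcal/mol that the card errs by on the mean. At the saddle point, C2-S6 spans 2.27 Å to 2.37 Å over the card's middle eight tenths, is estimated at 2.32 Å and calculated at 2.25 Å; C5-O1 spans 1.83 Å to 1.94 Å over the card's middle eight tenths, is estimated at 1.87 Å and calculated at 1.81 Å.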